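At the reactant end of the path stands the cation `[OH+]=[C:1]([CH:2]=[CH2:7])[C:8](Oc1ccccc1)=[CH2:5]`. C1 is double-bonded to an oxygen that carries a hydrogen and the formal positive charge. Two arms leave C1. One runs through C2, a carbon with one hydrogen, which is double-bonded to the methylene end C7. The other runs through C8, which is double-bonded to the methylene end C5 and also carries a phenoxy group. C7 and C5 share no bond in this cation; they are linked only through C2, C1 and C8.

The product is `O[C:1]1=[C:8](Oc2ccccc2)[CH2:5][CH2:7][CH+:2]1`. Its ring has five members, all of them carbon. The hydroxy group stands on C1, the phenoxy group stands on C8, and the formal positive charge now lies on C2. Reactant and product hold the same atoms and the same overall charge, and the drawn structures show which bonds must change. C7-C5 forms and closes the ring. C7-C2 drops to a single bond, C8-C5 drops to a single bond, the bond from C1 to its oxygen drops to a single bond, and C1-C8 rises to a double bond.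

Several things stay open. How high is the barrier to closing the ring? Where along the path does the transition state lie? At what point has the new bond gone through the middle of its change? And does an intermediate interrupt the way to the product?

In what comes, energies are given in electronic energy at B3LYP-D3(BJ)/def2-SVP in the gas phase, unless something else is named, and a barrier is counted from the minimum at the reactant end of the path. The new bond is traced by its length and its bond order, and the bond orders are of Wiberg's kind, in the IAO basis.

The two methylene ends are the atoms to look at on the climb: at 2% of the stretch of the path in which the bonds change the electronic energy at B3LYP-D3(BJ)/def2-SVP in the gas phase is 4.3 kcal/mol above the minimum at the reactant end of the path, with C7-C5 at 2.74 Å (bond order 0.11). The top of the climb is the next place to look, and the transition state comes at 40% of the stretch of the path in which the bonds change. Judged by how far the bond changes have come, the transition state is early. The ring closure carries a barrier in electronic energy above the minimum at the reactant end of the path at B3LYP-D3(BJ)/def2-SVP in the gas phase that comes to 10.2 kcal/mol. Beside it stands a barrier in electronic energy above the minimum at the reactant end of the path at ωB97M-V/def2-TZVP//B3LYP-D3(BJ)/def2-SVP in the gas phase that comes to 11.1 kcal/mol.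

Beyond the top, the new bond between the two methylene ends remains the thing to watch. C7-C5 is half changed at 54% of the stretch of the path in which the bonds change. Next comes the product side of the transition state, with the same two carbons in view: at 73% of the stretch of the path in which the bonds change the electronic energy at B3LYP-D3(BJ)/def2-SVP in the gas phase is 1.7 kcal/mol below the minimum at the reactant end of the path, with C7-C5 at 1.93 Å (bond order 0.76).

One question remains: does anything stand between this stretch and the cyclic cation `OC1=C(Oc2ccccc2)CC[CH+]1`? Seen from end to end, the path has a single stage.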